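`C[C:6]1=[C:9]([OH:5])[C:7](=O)NC1=O`

Student: How much does the barrier of this ring contraction move when the saddle point is taken to other levels of theory?

Start with the bonds. C7-C6 forms and C7-C9 breaks, and you can read both off the labelled reaction `C[C:6]1=[C:9]([OH:5])[C:7](=O)NC1=O>>[H]/[O+:5]=[C-:9]/[C:6]1(C)C(=O)N[C:7]1=O`. In the reactant `C[C:6]1=[C:9]([OH:5])[C:7](=O)NC1=O`, C6, C9 and C7 follow one another in a five-membered ring that also holds the nitrogen and the other carbonyl carbon. C6 bears the methyl group, C9 bears the hydroxyl oxygen O5, and C7 is a carbonyl carbon next to the nitrogen. In this step C7 lets go of C9 and attaches itself to C6. C9 thereby leaves the ring, so the product `[H]/[O+:5]=[C-:9]/[C:6]1(C)C(=O)N[C:7]1=O` has a four-membered ring, with C6 now carrying the methyl group, both carbonyl carbons and the exocyclic C9. As drawn, C9-C6 drops to a single bond. C9-O5 rises to a double bond, with a formal positive charge on O5 and a formal negative charge on C9. At the saddle point the reacting atoms C6, C7 and C9 form a ring of three atoms.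

The saddle point and the minima on both sides of it were optimised at B3LYP-D3(BJ)/def2-SVP in the gas phase. The other two levels are single points on those same structures. That leaves your question in two parts. Which way does the barrier go at each of the other levels, and by what amount? And how high is it at each of them?

One convention is needed before any energy appears: energies are given in electronic energy at B3LYP-D3(BJ)/def2-SVP in the gas phase, unless something else is named, and a barrier is counted from the minimum at the reactant end of the path.

Take the shifts to begin with, one level after the other. Set against B3LYP-D3(BJ)/def2-SVP, M06-2X/def2-TZVP//B3LYP-D3(BJ)/def2-SVP lowers the barrier, counted from the minimum at the reactant end of the path, by 1.4 kcal/mol, both in electronic energy in the gas phase. Going on to the next level, set against B3LYP-D3(BJ)/def2-SVP, ωB97M-V/def2-TZVP//B3LYP-D3(BJ)/def2-SVP lowers the barrier, counted from the minimum at the reactant end of the path, by 3.7 kcal/mol, both in electronic energy in the gas phase.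

Now the heights themselves, in the same order of levels: keeping the structures of the saddle point and of the minima on both sides as B3LYP-D3(BJ)/def2-SVP gave them, the barrier in electronic energy above the minimum at the reactant end of the path in the gas phase is 83.4 kcal/mol at B3LYP-D3(BJ)/def2-SVP, 82.0 kcal/mol at M06-2X/def2-TZVP and 79.7 kcal/mol at ωB97M-V/def2-TZVP.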